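The forecaster's opening thought goes to this drawing: `C1CCC(CC1)n1c([c:4](c(cn1)OCC)[Cl:1])=O.n1ccc[n-:8]1>>c1(n(C2CCCCC2)ncc([c:4]1-[n:8]1nccc1)OCC)=O.[Cl-:1]`. The change drawn is an attack of an anion at a halogen-bearing aromatic carbon. I read the structures and commit to what they show. C4 bears the chlorine in the substrate. N8 carries the negative charge of the pyrazolide. C4-N8 forms. C4-Cl1 breaks. C4 is the one atom common to both.

Now I take the forecaster's reasoning, one step at a time. The forecaster reasoned that chloride was a good leaving group. It reasoned that the pyrazolide was a delocalised and fairly weak nucleophile. The forecaster expected any addition intermediate to be shallow or absent. It pictured a single transition state with the incoming nitrogen well bonded. The carbon-chlorine bond should be stretched there but not fully broken. The forecaster reasoned that attack at C4 would push charge onto the ethoxy-bearing carbon and then onto the ring imine nitrogen. That charge should miss the carbonyl oxygen. The forecaster judged the activation real but not optimal. It expected the ethoxy group to donate into the very position that must accept charge. That donation should raise the barrier. The forecaster assumed the electron-poor diazine ring would work the other way. It concluded with one figure for the barrier from that balance. The forecaster expected C4-Cl1 to be stretched beyond its length in the reactant. It expected C4-N8 to be longer at the saddle point than in the product. It guessed one length for each of these two bonds.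

Now the calculation. The energies and coordinates were produced by OrbMol v2, a neural network potential. For every energy here, barriers count from the complex of the two partners, as gas-phase electronic energy. How high is this step? The computation finds an 18.6 kcal/mol barrier. The blind forecast of 14.0 kcal/mol for the barrier ended up 4.6 kcal/mol too low. The step as a whole comes with a reaction energy that comes to -22.3 kcal/mol from the first minimum to the last, with the products still together as one complex. The start is one located arrangement of the partners, in one conformer, which need not be the lowest.

Geometry next. GFN2-xTB supplied charges and Wiberg bond orders. I take the forming bond. The product has C4-N8 of length 1.41 Å at the end of the path. The saddle point shows a C4-N8 bond order of 0.38 at the transition state and a C4-N8 distance of 1.98 Å at the saddle. The forecast of 1.85 Å for C4-N8 was 0.13 Å too short. I turn to the breaking bond. The reactant has a C4-Cl1 length of 1.72 Å at the reactant end. At the saddle point I find a C4-Cl1 bond order of 0.97 at the transition state and a C4-Cl1 distance of 1.74 Å in the transition structure. The guess of 2.10 Å for C4-Cl1 proved 0.36 Å too long. The potential stands in for ωB97M-V in def2-TZVPD. A shift fitted to DFT on similar steps lowered the energy of the saddle point by three tenths of a kcal/mol.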